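The two molecules are `[CH2:7]=[N+:9]=[N-:6]` and `C/[CH:5]=[CH:8]/B(OC)OC`. In the first, the methylene carbon C7 and the terminal nitrogen N6 flank the central nitrogen N9. In the second, C8 bears the dimethoxyboryl group and C5 bears a methyl group, trans across the double bond. The product `COB(OC)[C@H:8]1[N:6]=[N:9][CH2:7][C@@H:5]1C` is a five-membered ring. To reach it, C7-C5 forms and N6-C8 forms, and C5-C8 and C7-N9 each drop to a single bond.

How high should the climb be? The forecaster reasoned that the empty orbital on boron would draw electron density from the alkene and should ease the attack of the carbon end of the dipole on the remote alkene carbon. It thought that the methoxy lone pairs would dampen this pull, and that the methyl group would make the alkene a poorer partner. A small net easing against a plain alkene was expected.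

What should the ring closure release? The forecaster argued that two pi bonds would be traded for two sigma bonds, and it expected the substituents to change the balance only slightly.

A convention comes before any energy: unless something else is named, an energy here is an electronic energy at ωB97M-V/def2-TZVP on geometries from B3LYP-D3(BJ)/def2-SVP in the gas phase, and a barrier is counted from the separated molecules. For the saddle point, where the reacting atoms form a ring of five, the calculation finds a barrier in electronic energy above the separated molecules at ωB97M-V/def2-TZVP//B3LYP-D3(BJ)/def2-SVP in the gas phase that comes to 12.7 kcal/mol. The blind forecast of 14.0 kcal/mol for the barrier in electronic energy above the separated molecules at ωB97M-V/def2-TZVP//B3LYP-D3(BJ)/def2-SVP in the gas phase lies 1.3 kcal/mol over the calculated value and counts as a hit.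

The product side shows a reaction energy in electronic energy between the separate, relaxed molecules of the two sides at ωB97M-V/def2-TZVP//B3LYP-D3(BJ)/def2-SVP in the gas phase that comes to -37.0 kcal/mol. On this energy, the blind forecast of -35.0 kcal/mol for the reaction energy in electronic energy between the separate, relaxed molecules of the two sides at ωB97M-V/def2-TZVP//B3LYP-D3(BJ)/def2-SVP in the gas phase lies 2.0 kcal/mol over the calculated value and counts as a hit.

Which number appears when the kind of energy changes? With vibrations included there is a barrier in electronic energy with zero-point energy above the separated molecules at ωB97M-V/def2-TZVP//B3LYP-D3(BJ)/def2-SVP in the gas phase that comes to 14.8 kcal/mol. The thermal step gives a barrier in enthalpy above the separated molecules at ωB97M-V/def2-TZVP//B3LYP-D3(BJ)/def2-SVP in the gas phase that comes to 13.8 kcal/mol. Next stands a barrier in free energy (harmonic, 1 atm) above the separated molecules at ωB97M-V/def2-TZVP//B3LYP-D3(BJ)/def2-SVP in the gas phase that comes to 26.7 kcal/mol.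

What is the treatment of low modes after Grimme? Each vibration's entropy is placed between that of a harmonic oscillator and that of a free rotor, closer to the rotor the softer the vibration, while zero-point energy and enthalpy stay harmonic. The same saddle point then has a barrier in free energy (low modes after Grimme, 1 atm) above the separated molecules at ωB97M-V/def2-TZVP//B3LYP-D3(BJ)/def2-SVP in the gas phase that comes to 27.1 kcal/mol. With the other standard state it has a barrier in free energy (low modes after Grimme, 1 M) above the separated molecules at ωB97M-V/def2-TZVP//B3LYP-D3(BJ)/def2-SVP in the gas phase that comes to 25.2 kcal/mol.

From where else can one count? The two partners form a complex, and from it the calculation has a barrier in electronic energy above the complex of the two partners at ωB97M-V/def2-TZVP//B3LYP-D3(BJ)/def2-SVP in the gas phase that comes to 17.3 kcal/mol.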